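Two bonds are my whole concern in `O=C(c1cc2cc(ccc2[nH]1)O)c1cc2cnc[n:9]c2[nH]1.[Br:4][CH2:3]C=C>>[CH2:3]([n+:9]1cncc2c1[nH]c(c2)C(=O)c1[nH]c2ccc(O)cc2c1)C=C.[Br-:4]`. N9-C3 forms. C3-Br4 breaks. N9 is a ring nitrogen of the substrate, and C3 is the methylene carbon of the allyl bromide, bonded to Br4. In the products N9 carries a formal positive charge and Br4 stands alone as bromide. What happens here is a substitution of halide by a pyridine-type ring nitrogen. How high is the barrier of this step? Which kind of energy do I quote it in? From where do I count it? I fix my terms now: barriers start from the isolated molecules, in gas-phase electronic energy, unless said otherwise. Energies and structures were obtained with a neural network potential named OrbMol v2. I begin with the bare number, and this step has a 25.0 kcal/mol barrier in electronic energy above the separated molecules. Now I go to free energy. I pin down the low modes: each vibration's entropy lies between that of a harmonic oscillator and that of a free rotor, the softer the vibration the closer to the rotor, while zero-point energy and enthalpy stay harmonic. The barrier from the separate molecules climbs by 14.3 kcal/mol as free energy (Grimme's treatment of low modes, at 298 K and 1 atm) is used instead of electronic energy. I write the step down again, and it has a 39.3 kcal/mol barrier in free energy above the separate molecules. Next I question the zero. Two partners give me two zeros: the separated molecules, and the pair that they form at a minimum of its own. From the partners' complex the electronic barrier is 7.9 kcal/mol higher than from the separated molecules. I commit to that second zero. The calculation places a 32.9 kcal/mol barrier in electronic energy above the complex of both partners on the step. What about free energy on that second zero? This step has a 34.2 kcal/mol barrier in free energy above the complex of both partners. One starting conformer lies behind the barrier. The potential approximates ωB97M-V in def2-TZVPD.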